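`Oc1n[cH:6][cH:8][nH]1`

Look at the bonds, class. C6-H6 breaks and C8-H6 forms: one hydrogen leaves C6 and lands on the neighbouring ring carbon C8. That is the whole step as drawn. The starting ring is `Oc1n[cH:6][cH:8][nH]1`, a five-membered ring with two nitrogen atoms and a hydroxyl group on the carbon between them. What do you find afterwards? You find `OC1=[N+]=[C-:6][CH2:8]N1`, where C8 carries two hydrogen atoms, C6 carries none and is drawn with a negative formal charge, and the nitrogen beside C6 is drawn with a positive one.

How many atoms take part at the saddle point? Three: H6, C6 and C8 form a three-membered ring there, with the hydrogen bridging the two carbon atoms.

Now you need an energy, and an energy always belongs to a method. Here is the convention: the level is B3LYP-D3(BJ)/def2-SVP in the gas phase and the energies are given in electronic energy, unless something else is named; a barrier is counted from the minimum at the reactant end of the path. The saddle point and the minima on either side of it were optimised with that method; every other method is then applied to those structures unchanged. How high is the climb, and how does the number move when the method changes?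

For the method of the geometries, the calculation gives a barrier of 76.5 kcal/mol in electronic energy above the minimum at the reactant end of the path at B3LYP-D3(BJ)/def2-SVP in the gas phase. The energy change of the step comes out as a reaction energy of 60.4 kcal/mol in electronic energy between the minima at the two ends of the path at B3LYP-D3(BJ)/def2-SVP in the gas phase.

Take the same functional with its dispersion term removed. The calculation gives a barrier of 76.5 kcal/mol in electronic energy above the minimum at the reactant end of the path at B3LYP/def2-SVP//B3LYP-D3(BJ)/def2-SVP in the gas phase, and going from B3LYP-D3(BJ)/def2-SVP to B3LYP/def2-SVP//B3LYP-D3(BJ)/def2-SVP, in electronic energy in the gas phase, moves the barrier, counted from the minimum at the reactant end of the path, by 0.0 kcal/mol, which counts as about the same. For the two ends of the path you get a reaction energy of 60.6 kcal/mol in electronic energy between the minima at the two ends of the path at B3LYP/def2-SVP//B3LYP-D3(BJ)/def2-SVP in the gas phase.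

Next, change both functional and basis set. What does the barrier do? The calculation gives a barrier of 74.7 kcal/mol in electronic energy above the minimum at the reactant end of the path at M06-2X/def2-TZVP//B3LYP-D3(BJ)/def2-SVP in the gas phase. Against our starting method, going from B3LYP-D3(BJ)/def2-SVP to M06-2X/def2-TZVP//B3LYP-D3(BJ)/def2-SVP, in electronic energy in the gas phase, lowers the barrier, counted from the minimum at the reactant end of the path, by 1.8 kcal/mol. Alongside it stands a reaction energy of 59.2 kcal/mol in electronic energy between the minima at the two ends of the path at M06-2X/def2-TZVP//B3LYP-D3(BJ)/def2-SVP in the gas phase.

One functional remains, with that same basis set. The calculation gives a barrier of 72.5 kcal/mol in electronic energy above the minimum at the reactant end of the path at ωB97M-V/def2-TZVP//B3LYP-D3(BJ)/def2-SVP in the gas phase, with a reaction energy of 56.0 kcal/mol in electronic energy between the minima at the two ends of the path at ωB97M-V/def2-TZVP//B3LYP-D3(BJ)/def2-SVP in the gas phase. And the shift? In the calculation, going from B3LYP-D3(BJ)/def2-SVP to ωB97M-V/def2-TZVP//B3LYP-D3(BJ)/def2-SVP, in electronic energy in the gas phase, lowers the barrier, counted from the minimum at the reactant end of the path, by 4.0 kcal/mol.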